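Look at what the forecaster had in front of it, and at nothing more: `CC(=O)OCC(=O)[N:1]=[S@:9](C)[CH2:6][C:2](Cl)=[CH2:7]>>CC(=O)OCC(=O)[N:1]([CH2:7][C:2](Cl)=[CH2:6])[S:9]C`. The forecaster reasoned that N1 would be the attacking atom and C7 its target. The step drawn here, read from left to right, is a [2,3] rearrangement of an allyl sulfilimine to an N-allyl sulfenamide.

Read the drawing with me before going on. N1 carries the acyl group and is double-bonded to S9. S9 also carries a methyl group and C6. C6 is joined to C2, and C2 bears the chlorine and the double bond to C7. Now compare the right-hand side. C7-N1 forms and C6-S9 breaks. C2-C6 rises to a double bond, and C7-C2 and N1-S9 each drop to a single bond.

What would you make of the groups? The forecaster argued that the acyl group should draw the lone pair of N1 into the carbonyl. That would make N1 less nucleophilic than in an unsubstituted sulfilimine and should raise the barrier. The forecaster reasoned that the chlorine on C2 should pull a little electron density from the alkene. That would make C7 slightly more electrophilic and should partly offset the acyl effect. The forecaster judged that the balance of these two effects should fix the height of the barrier.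

And the geometry at the top of the climb? The forecaster argued that C6-S9 would be a long and weak bond that is easy to stretch. It expected C6-S9 to be clearly stretched at the transition state and C7-N1 to be still some way from its final length. The forecaster concluded that the two bond changes would be comparably advanced at that point, so the transition state should be central.

Before you read on, write down your own figure for the barrier and your own two lengths. Then turn to the calculation, and note the convention first: unless something else is named, barriers are counted from the reactant at its lowest located minimum and given in electronic energy with zero-point energy, in the gas phase, at ωB97M-V/def2-TZVP//B3LYP-D3(BJ)/def2-SVP.

How high is the climb? The calculation arrives at a barrier that comes to 25.4 kcal/mol in electronic energy with zero-point energy above the reactant at its lowest located minimum at ωB97M-V/def2-TZVP//B3LYP-D3(BJ)/def2-SVP in the gas phase. The blind forecast of 22.0 kcal/mol for the barrier in electronic energy with zero-point energy above the reactant at its lowest located minimum at ωB97M-V/def2-TZVP//B3LYP-D3(BJ)/def2-SVP in the gas phase was 3.4 kcal/mol too low.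

Where does the step end? Its energy balance is a -20.2 kcal/mol reaction energy in electronic energy with zero-point energy between the reactant and the product, each at its lowest located minimum at ωB97M-V/def2-TZVP//B3LYP-D3(BJ)/def2-SVP in the gas phase.

What connects the two ends? The path runs in one stage. The saddle point on that path has a single imaginary frequency of 222i cm-1.

Now take the bonds one at a time, and begin with the one that breaks. The optimised reactant has C6-S9 at 1.86 Å at the reactant end of the path, and the saddle point has C6-S9 at 2.21 Å at the transition state. The forecast of 2.35 Å for C6-S9 was 0.14 Å too long, which counts as a hit.

What about the new bond? The product has C7-N1 at 1.47 Å at the product end of the path, and the saddle point has C7-N1 at 2.34 Å at the transition state. For this distance, the forecast of 2.15 Å for C7-N1 was 0.19 Å too short.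

Lengths alone leave you with only part of the story, so bring in the electrons. Here by bond order is meant the Wiberg bond order in the IAO basis, by charge the IAO charge, at B3LYP-D3(BJ)/def2-SVP. Take the charges next. For sulfur you have 0.87 e on S9 at the reactant end of the path and 0.67 e on S9 at the transition state. For nitrogen you have -0.71 e on N1 at the reactant end of the path and -0.59 e on N1 at the transition state.

In the three-carbon frame, the saddle point has a C2-C6 bond order of 1.30 and a C7-C2 bond order of 1.60. The two bonds at the heart of the step come with a C7-N1 bond order of 0.23 and a C6-S9 bond order of 0.52. Look also at the motion across the saddle point: of the stretching of the two forming and breaking bonds in the imaginary mode, C7-N1 makes up 57%.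

How far along is the step at its top? C7-N1 stands at 22% of its change in bond order at the transition state, and C6-S9 stands at 41% of its change in bond order. On average the two forming and breaking bonds stand at 31% of their change in bond order. On the look of the saddle point as a whole, the blind forecast that the transition state would be central does not hold: the saddle point is early.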